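At the reactant end of the path every bond stands as drawn on the left of the reaction `O=[N+]([O-])/[CH:2]=[CH:3]/C1CC1.C1CC1[C:6](=[O:4])[O:8][OH:1]>>O=[N+]([O-])[C@@H:2]1[C@@H:3](C2CC2)[O:1]1.C1CC1[C:6]([OH:4])=[O:8]`. The step drawn here, read from left to right, is an epoxidation of an alkene by a peracid (the Prilezhaev reaction). The partners are the alkene `O=[N+]([O-])/[CH:2]=[CH:3]/C1CC1` and the peracid `[O:4]=[C:6]([O:8][OH:1])C1CC1`. In the alkene, C2 and C3 are joined by a double bond; C2 carries the nitro group and C3 a cyclopropyl ring. In the peracid, a second cyclopropyl ring is attached to C6, which has a double bond to O4 and a single bond to O8; O8 is bonded to O1, and O1 carries H1.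

The right-hand side of the reaction shows what has to happen. C2-O1 and C3-O1 form, and a ring closes through C2, C3 and O1. H1-O4 forms. O1-H1 and O1-O8 break. Three bonds form and two break, and O1 stands in four of these five. O1 ends bonded to two carbons, and H1 ends bonded to O4. C2-C3 drops to a single bond, O8-C6 rises to a double bond and C6-O4 drops to a single bond. The peracid thereby becomes the carboxylic acid `O=C(O)C1CC1`, and the alkene becomes `O=[N+]([O-])[C@H]1O[C@@H]1C1CC1`.

What follows is electronic energy at B3LYP-D3(BJ)/def2-SVP in the gas phase wherever nothing else is named, with each barrier counted from the complex of the two partners. Bond orders are Wiberg bond orders in the IAO basis and charges are IAO charges. The atoms to look at are O1 and H1, the two that exchange neighbours. The point at 24% of the stretch of the path in which the bonds change has an electronic energy at B3LYP-D3(BJ)/def2-SVP in the gas phase of 18.8 kcal/mol above the complex of the two partners, with 2.16 Å for C2-O1 (bond order 0.16), 2.25 Å for C3-O1 (0.13), 1.60 Å for H1-O4 (0.15), 1.01 Å for O1-H1 (0.71), 1.68 Å for O1-O8 (0.74).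

Where does the transition state lie? The transition state comes at 45% of the stretch of the path in which the bonds change. How high does it stand? The calculation finds a 23.6 kcal/mol barrier above the complex of the two partners, in electronic energy at B3LYP-D3(BJ)/def2-SVP in the gas phase, and beside it a 33.2 kcal/mol barrier above the complex of the two partners, in electronic energy at ωB97M-V/def2-TZVP//B3LYP-D3(BJ)/def2-SVP in the gas phase. How far have the forming and breaking bonds come at that point? The several forming and breaking bonds have made 32% of their change in bond order at the transition state, on average: by that measure (under 40% early, over 60% late) it is early; where it lies on the way, in per cent of the stretch, is another measure.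

Do the bonds change together or one after the other? Along the path O1-O8 changes before C3-O1, and along the path O1-O8 changes before O1-H1. Where along the stretch do the two breaking bonds of O1 reach their midpoint? O1-O8 is half changed at 43% of the stretch of the path in which the bonds change, and O1-H1 is half changed at 72% of that stretch. And how do the two bonds of H1 relate? Along the path H1-O4 and O1-H1 change together. The path has a single stage.

The next place to look is H1, between O1 and O4. The point at 75% of the stretch of the path in which the bonds change has an electronic energy at B3LYP-D3(BJ)/def2-SVP in the gas phase of 6.0 kcal/mol above the complex of the two partners, with 1.60 Å for C2-O1 (bond order 0.81), 1.86 Å for C3-O1 (0.59), 1.21 Å for H1-O4 (0.50), 1.30 Å for O1-H1 (0.36), 2.16 Å for O1-O8 (0.10). The path goes on beyond the point at 75% of that stretch: the energy there is still 53.4 kcal/mol above the minimum at the product end of the path. The calculation gives a reaction energy between the minima at the two ends of the path, in electronic energy at B3LYP-D3(BJ)/def2-SVP in the gas phase that comes to -47.4 kcal/mol.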